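What did the forecaster have in hand, and what was kept from it? It had the two drawn structures, the reactant `C=[C:2](C/[C:3](O)=[C:6](\C)O)[O:4]N` and the product `C=[C:2]1C[C@@:3]1(O)[C@:6](C)(O)[O:4]N`, together with the bonds that change. It had no length, no bond order and no energy.

The drawings alone say this much. C2 carries a terminal methylene group and the aminooxy oxygen O4, and a methylene bridge joins C2 to C3. C3 and C6 each bear a hydroxyl group and are drawn with a double bond between them. C3-C2 forms, so a three-membered ring with the bridging methylene appears in the product. C2-O4 breaks, and C6-O4 forms. The reacting atoms C2, C3, C6 and O4 make up a ring of four atoms at the saddle point.

From this the forecaster reasoned that nothing in the motion would be easy. It reasoned that C3 would have to attack a trigonal vinylic carbon while the oxygen leaves. The geometry at the saddle point was expected to be cramped by the small ring being built. The forecaster thought the two hydroxyl groups and the weak oxygen-nitrogen bond would help somewhat. It expected the trade of the enol double bond and the vinyl ether for the small ring to make the step costly in energy, so that the barrier should be high. On the same reasoning the transition state was expected to come late. The old bond to O4 should then already be stretched a good way, and the forecaster pictured the new bond from O4 to C6 as slightly longer still.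

What has to be known to test this? The distances at the saddle point come to mind at once. The breaking bond starts with C2-O4 measuring 1.39 Å at the reactant end of the path, and the optimised saddle point has C2-O4 measuring 1.73 Å at the transition state. On this distance, the forecast of 2.05 Å for C2-O4 was 0.32 Å too long. The other bond of O4 needs the same question: how long is it at the top of the path? The structure there shows C6-O4 measuring 1.99 Å, against C6-O4 measuring 1.43 Å at the product end of the path. The blind forecast of 2.15 Å for C6-O4 at the transition state was 0.16 Å too long. The carbon-carbon closure is found as C3-C2 measuring 1.59 Å.

Lengths say where the atoms stand; how far has each bond changed? A convention is needed for that: the bond orders are of Wiberg's kind, in the IAO basis and the charges are IAO charges, at B3LYP-D3(BJ)/def2-SVP. By this measure C3-C2 stands at 77% of its change in bond order at the transition state, and C2-O4 stands at 49% of its change in bond order. For the arriving oxygen, C6-O4 stands at 37% of its change in bond order. Over the set, the three forming and breaking bonds have made 54% of their change in bond order on average. As to where the saddle point lies on the path: the blind forecast that the transition state would be late does not hold: the transition state is central.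

How high is the climb, then? An energy needs its terms stated: the level is ωB97M-V/def2-TZVP//B3LYP-D3(BJ)/def2-SVP in the gas phase and the energies are given in electronic energy, unless something else is named; a barrier is counted from the minimum at the reactant end of the path. The end points are separated by a reaction energy of 12.6 kcal/mol in electronic energy between the minima at the two ends of the path at ωB97M-V/def2-TZVP//B3LYP-D3(BJ)/def2-SVP in the gas phase. For the climb itself the calculation finds a barrier in electronic energy above the minimum at the reactant end of the path at ωB97M-V/def2-TZVP//B3LYP-D3(BJ)/def2-SVP in the gas phase that comes to 77.7 kcal/mol. Set beside that figure, the blind forecast of 50.0 kcal/mol for the barrier in electronic energy above the minimum at the reactant end of the path at ωB97M-V/def2-TZVP//B3LYP-D3(BJ)/def2-SVP in the gas phase was 27.7 kcal/mol too low.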